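Before any number is trusted, look at what the drawn structures alone tell. The first partner, `N#CC[N:9]=[N+:7]=[N-:2]`, is an azide: three nitrogen atoms in a row, N9, N7 and N2. N9 carries a methylene group that in turn carries a cyano group; N7 is drawn with a positive formal charge, and the terminal N2 with a negative one. The second partner, `CO[CH:4]=[CH2:1]`, is a vinyl ether: C4 bears the methoxy group and one hydrogen, while C1 is an unsubstituted methylene end. The product, `CO[C@@H:4]1[N:9](CC#N)[N:7]=[N:2][CH2:1]1`, is a ring of five atoms in which C4 still holds its methoxy group and sits next to the substituted nitrogen.

What must happen to get there? N9-C4 forms and N2-C1 forms. C4-C1 drops to a single bond. N9-N7 drops to a single bond as well. The reacting atoms N9, N7, N2, C1 and C4 make up a ring of five at the transition state.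

The drawing leaves several things open. Do the two new bonds close in one go, or one after the other? If one after the other, which one goes first, the bond at the methoxy-bearing carbon or the bond at the methylene end? Where on the path does the energy peak, and how high is it?

Two conventions have to be fixed before anything can be quoted. For the energies, the level is B3LYP-D3(BJ)/def2-SVP in the gas phase and the energies are given in electronic energy, unless something else is named; a barrier is counted from the complex of the two partners. For the bonds, the bond orders are of Wiberg's kind, in the IAO basis.

Start at the reactant end, and ask how long the two gaps between the partners are and what has been paid. The calculation finds that 3% into the stretch of the path in which the bonds change, the electronic energy at B3LYP-D3(BJ)/def2-SVP in the gas phase stands at 10.5 kcal/mol above the complex of the two partners; N9-C4 is 2.60 Å long (bond order 0.05), N2-C1 is 2.57 Å long (0.06).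

The next thing a sceptic wants is the top of the path. Where is it? In the computed path, the transition state lies at 39% of the stretch of the path in which the bonds change. How high is it? The saddle point stands for a barrier of 18.6 kcal/mol in electronic energy above the complex of the two partners at B3LYP-D3(BJ)/def2-SVP in the gas phase. A single method is one witness only, and a second one, applied to the same geometry, gives a barrier of 23.2 kcal/mol in electronic energy above the complex of the two partners at ωB97M-V/def2-TZVP//B3LYP-D3(BJ)/def2-SVP in the gas phase.

Now go past the top, toward the product end, and look again at the same two contacts: their lengths, their bond orders, and the energy left. Here, 74% into the stretch of the path in which the bonds change, the electronic energy at B3LYP-D3(BJ)/def2-SVP in the gas phase stands at 3.6 kcal/mol above the complex of the two partners; N9-C4 is 1.95 Å long (bond order 0.59), N2-C1 is 1.61 Å long (0.89).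

That leaves the question of sequence, which needs the whole course of both bonds and not one point alone. Is there any pause on the way? According to the calculation, the path runs in one stage. And within that course, along the path N2-C1 changes before N9-C4.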